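Two bonds have to be made in `F[C:5]([CH:3]=[CH2:8])=[CH2:7].c1coc([CH:9]=[S:2])n1>>F[C:5]1=[CH:3][CH2:8][S:2][C@@H:9](c2ncco2)[CH2:7]1`: C7-C9 and C8-S2. On the way C9-S2 drops to a single bond, C7-C5 and C3-C8 each drop to a single bond, and C5-C3 rises to a double bond. The product `F[C:5]1=[CH:3][CH2:8][S:2][C@@H:9](c2ncco2)[CH2:7]1` is a six-membered ring with fluorine on C5. The fluorinated diene `C=CC(=C)F` is common to both members. What changes is the partner: `[S:2]=[CH:9]c1ncco1` carries an oxazol-2-yl group on C9, and `CC[CH:9]=[S:2]` carries an ethyl group in that place. C9 gains a bond in this step: the change sits on a reacting atom itself.

What has to be known? Three things: what the swap does to the barrier, what it does to the two new bonds at the transition state, and how charge is placed on the reacting atoms. Any figure needs its terms stated: energies are given in electronic energy at ωB97M-V/def2-TZVP//B3LYP-D3(BJ)/def2-SVP in the gas phase and a barrier is counted from the separated molecules, unless something else is named. Does the group on C9 touch the barrier at all? In the calculation, going from the ethyl member to the oxazol-2-yl member lowers the barrier in electronic energy above the separated molecules at ωB97M-V/def2-TZVP//B3LYP-D3(BJ)/def2-SVP in the gas phase by 2.5 kcal/mol, from 10.8 kcal/mol to 8.3 kcal/mol. A careful reader asks for the energies at the method used for the geometries as well. Set beside those, the barrier in electronic energy above the separated molecules at B3LYP-D3(BJ)/def2-SVP in the gas phase for the oxazol-2-yl member, 3.3 kcal/mol, is lower than that for the ethyl member, 4.7 kcal/mol.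

A barrier is one number; the saddle point has bonds and charges behind it. To look inside, these terms need defining too: the charges are IAO charges and the bond orders are of Wiberg's kind, in the IAO basis, at B3LYP-D3(BJ)/def2-SVP. Both transition states have the reacting atoms in a ring of six atoms, exo in each member. Where do they stand on the path? The transition state is early in both members. How far have the new bonds come? The mean share of their change in bond order that the two forming bonds have made at the transition state of the oxazol-2-yl member, 36%, is larger than that at the transition state of the ethyl member, 30%. That is a mean, and a mean can hide a difference between bonds. Take the bond at the changed atom: has C7-C9 kept pace with C8-S2 in the oxazol-2-yl member, or is one of them further on? C8-S2 is further along than C7-C9 at the transition state of the oxazol-2-yl member. How evenly do the two change in each member? The synchronicity at the transition state of the oxazol-2-yl member, 0.77, is smaller than that at the transition state of the ethyl member, 0.94. Does the end of the step differ between the members? The reaction energy in electronic energy between the separate, relaxed molecules of the two sides at ωB97M-V/def2-TZVP//B3LYP-D3(BJ)/def2-SVP in the gas phase for the ethyl member, -44.1 kcal/mol, and that for the oxazol-2-yl member, -43.7 kcal/mol, are about the same.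

That leaves the charges. C7 and C8 are the diene's two ends, and each takes a new bond. At these ends, the two members are about the same in the charge on C7 and the charge on C8, all at the transition state. On the partner, C9 holds the changed group. What charge does it carry? The charge on C9 at the transition state of the ethyl member, -0.20 e, is more positive than that at the transition state of the oxazol-2-yl member, -0.28 e. And its neighbour S2, the other atom of the partner that takes a new bond? The charge on S2 at the transition state of the oxazol-2-yl member, 0.04 e, is more positive than that at the transition state of the ethyl member, -0.08 e. Does the charge on S2 at the transition state go along with the barrier in this pair? In this pair the lower barrier in electronic energy above the separated molecules at ωB97M-V/def2-TZVP//B3LYP-D3(BJ)/def2-SVP in the gas phase goes with the more positive charge on S2 at the transition state.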